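What can be read off the drawing before any number is asked for? The reactant `C1COC([C:6]([CH2:7][O:1][CH:4]=[CH2:9])=[CH2:8])O1` carries a five-membered ring with two oxygen atoms, attached through its carbon to C6. C6 is the middle atom of a three-carbon unit: on one side the methylene C7, on the other the terminal methylene C8. C7 is bound to O1, and O1 to the vinyl group made of C4 and C9. The product `C1COC([C:6](=[CH2:7])[CH2:8][CH2:9][CH:4]=[O:1])O1` keeps the five-membered ring untouched on C6. The whole step is `C1COC([C:6]([CH2:7][O:1][CH:4]=[CH2:9])=[CH2:8])O1>>C1COC([C:6](=[CH2:7])[CH2:8][CH2:9][CH:4]=[O:1])O1`.

Which bonds must change? C9-C8 forms. O1-C7 breaks. C4-O1 rises to a double bond, the aldehyde of the product, and C7-C6 rises to a double bond as well. C9-C4 drops to a single bond, and C6-C8 drops to a single bond. The reacting atoms form a ring of six atoms at the transition state, and its shape is a boat.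

What would one say without a computer? The forecaster reasoned that both sigma-bond events would pass through one cyclic arrangement, so the path should have one stage and no intermediate. It reasoned that the boat should overlap less well at the migrating ends and should cost extra energy. The forecaster thought that the saturated ring on C6 would shift the barrier only slightly. The forecaster argued that the carbon-oxygen bond should be the weaker and more polar of the two, so its loosening was expected to come before the closure of the carbon-carbon bond. The forecaster judged that making and breaking would each be about midway at the saddle point, so its position was guessed to be central.

Before any of this can be tested, two conventions have to be fixed. For the energies, the level is B3LYP-D3(BJ)/def2-SVP in the gas phase and the energies are given in electronic energy, unless something else is named; a barrier is counted from the minimum at the reactant end of the path. For the bonds, by bond order is meant the Wiberg bond order in the IAO basis, by charge the IAO charge.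

Where do the four atoms of the two sigma bonds stand near the reactant end? In the calculation, 4% into the stretch of the path in which the bonds change, the electronic energy at B3LYP-D3(BJ)/def2-SVP in the gas phase stands at 16.4 kcal/mol above the minimum at the reactant end of the path; C9-C8 is 2.70 Å long (bond order 0.04), O1-C7 is 1.50 Å long (0.86).

Where on this stretch does the top lie? According to the computed path, the transition state comes at 42% of the stretch of the path in which the bonds change. On that location: the blind forecast that the transition state would be central holds: judged by how far the bond changes have come, the transition state is central.

How high is the top? The saddle point stands for a barrier of 30.7 kcal/mol in electronic energy above the minimum at the reactant end of the path at B3LYP-D3(BJ)/def2-SVP in the gas phase. Does a second functional on the same geometry give another value? A single-point energy yields a barrier of 35.8 kcal/mol in electronic energy above the minimum at the reactant end of the path at ωB97M-V/def2-TZVP//B3LYP-D3(BJ)/def2-SVP in the gas phase. As to the height, the blind forecast of 32.0 kcal/mol for the barrier in electronic energy above the minimum at the reactant end of the path at B3LYP-D3(BJ)/def2-SVP in the gas phase was 1.3 kcal/mol too high, which counts as a hit.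

What has to be known about the two sigma bonds at the top itself? There, O1-C7 is further along than C9-C8 at the transition state. Their midpoints can also be located: O1-C7 reaches half of its change at 38% of the stretch of the path in which the bonds change, and C9-C8 reaches half of its change at 55% of that stretch. The sequence along the whole path is a separate matter; the blind forecast that O1-C7 would change before C9-C8 along the path has the numbers leaning its way: they put O1-C7 ahead, though not by enough on every measure for a firm call.

What do the same two distances look like on the product side? Past the top, 75% into the stretch of the path in which the bonds change, the electronic energy at B3LYP-D3(BJ)/def2-SVP in the gas phase stands at 17.5 kcal/mol above the minimum at the reactant end of the path; C9-C8 is 1.97 Å long (bond order 0.74), O1-C7 is 2.25 Å long (0.10).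

Is there any resting place between the two ends? The blind forecast that the path would run in one stage holds: the path has a single stage.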